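`C[C:7]([CH3:5])=[CH:9][N-:3][N+:4]#[C:2]C1CCCC1`

Student: Which bonds change in this nitrile imine, and what margin do I keep on the barrier of a further step of its class?

Tutor: Start with the groups at the reacting atoms. The nitrile carbon C2 carries a cyclopentyl group and a triple bond to N4. C5 is a methyl carbon on C7, and C7 also bears a second methyl group and a double bond to C9. C9 holds one hydrogen and is bonded to N3. The formal charges are negative on N3 and positive on N4.

The reaction as drawn is `C[C:7]([CH3:5])=[CH:9][N-:3][N+:4]#[C:2]C1CCCC1>>C[C:7](=[CH2:5])/[CH:9]=[N:3]\[N:4]=[CH:2]\C1CCCC1`.

As drawn, from left to right, this step is a [1,6] shift of hydrogen from a methyl group, cis to the dipole on the far carbon of the vinyl group, to the nitrile carbon of an N-vinyl nitrile imine, giving an azine. This shift is one of two rival steps of this nitrile imine, and this calculation does not show it to beat the other, ring closure to a 4H-pyrazole.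

H5 passes from C5 to C2: H5-C5 breaks and H5-C2 forms. In the azine, C2 bears the former H5 and the cyclopentyl group, and N4-C2 is a double bond. C5-C7 rises to a double bond, with C5 as a methylene end. C7-C9 drops to a single bond, and C9-N3 rises to a double bond. The azine carries no formal charges.

As its zero a barrier has the reactant at its lowest located minimum; a solvent model enters by single points alone, on the geometries optimised in the gas phase; the level is B3LYP-D3(BJ)/def2-SVP throughout, and the kind of energy is electronic. This step has a barrier of 26.5 kcal/mol in the gas phase and one of 26.0 kcal/mol in a conductor-like polarizable continuum model of toluene; that makes a shift of -0.5 kcal/mol. In the class as counted, 99 steps, the barrier shifts by a median of -0.3 kcal/mol, in eight of ten steps by -0.5 kcal/mol to -0.1 kcal/mol; this step belongs to those counted and lies at the lower edge of that span. When a further step of the class is taken up, the barrier in the gas phase less 0.3 kcal/mol serves as the estimate of the one in the conductor-like model of toluene, in most cases within 0.2 kcal/mol, the farthest that the span runs from its median; the margin tells how well the one medium's barrier can stand in for the other's, nothing on the continuum model's accuracy; more than half of the median shift is margin here (0.2 kcal/mol of 0.3 kcal/mol): the direction carries to a further step, the size much less so. Worked through for this step, 26.5 kcal/mol less 0.3 kcal/mol equals 26.2 kcal/mol; in the conductor-like model of toluene the calculation finds 26.0 kcal/mol; the gap, 0.2 kcal/mol, lies inside the margin; the barrier in the gas phase, left as it is, lies 0.5 kcal/mol from the value computed in the conductor-like model of toluene.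

How often such an estimate holds was counted on some computed cases of the class; for further cases it may hold less often.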